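In `c1ccc([C:4]#[N+:2][S-:7])cc1.COC[C:3]#[CH:8]>>COC[c:3]1[s:7][n:2][c:4](-c2ccccc2)[cH:8]1`, the phenyl ring sits on C4, N2 stands between C4 and S7, and the drawing puts a formal positive charge on N2 and a formal negative charge on S7. On the alkyne, C3 bears the methoxymethyl group and C8 bears a hydrogen. C4-C8 forms and S7-C3 forms. The product holds a five-membered ring with sulfur and nitrogen as neighbours. As drawn, from left to right, this step is a 1,3-dipolar cycloaddition of a nitrile sulfide to an alkyne.

One would expect an easy addition from these structures, since the frontier orbital gap to an unactivated alkyne should be small and the sulfur end should be very soft. The forecaster reasoned that the dipole was intrinsically high in energy. It reasoned that the product would gain a full aromatic ring, so the step should be strongly downhill.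

How high is the saddle point? The setting, unless another is named: electronic energy, ωB97M-V/def2-TZVP//B3LYP-D3(BJ)/def2-SVP, the gas phase, with a barrier measured from the separated molecules. The calculation gives a 9.3 kcal/mol barrier at ωB97M-V/def2-TZVP//B3LYP-D3(BJ)/def2-SVP in the gas phase, in electronic energy, above the separated molecules. On the height of the saddle point, the blind forecast of 12.0 kcal/mol for the barrier in electronic energy above the separated molecules at ωB97M-V/def2-TZVP//B3LYP-D3(BJ)/def2-SVP in the gas phase was 2.7 kcal/mol too high.

A barrier needs a starting point, and two partners offer two of them. The second starting point yields a 16.2 kcal/mol barrier at ωB97M-V/def2-TZVP//B3LYP-D3(BJ)/def2-SVP in the gas phase, in electronic energy, above the complex of the two partners. The gap between the two starting points is a quantity of its own, and it comes next. Counted from the complex of the two partners the barrier in electronic energy at B3LYP-D3(BJ)/def2-SVP in the gas phase is 9.4 kcal/mol higher than counted from the separated molecules. Keep basis-set superposition in mind: with a double-zeta basis, partners that sit close use each other's basis functions, so the complex and the saddle point both come out a few kcal/mol too low relative to the separated molecules.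

The question now turns to the level of theory, with the geometries left untouched. One set of structures, the saddle point and the minima on both sides as optimised at B3LYP-D3(BJ)/def2-SVP, gives a barrier in electronic energy above the separated molecules in the gas phase of 5.3 kcal/mol at B3LYP-D3(BJ)/def2-SVP, 12.2 kcal/mol at B3LYP/6-31G(d), 9.2 kcal/mol at M06-2X/6-31G(d), 4.8 kcal/mol at PBE0-D3(BJ)/def2-SVP and 9.3 kcal/mol at ωB97M-V/def2-TZVP. Set against the geometry's own level, from B3LYP-D3(BJ)/def2-SVP to B3LYP/6-31G(d)//B3LYP-D3(BJ)/def2-SVP the barrier, counted from the separated molecules, rises by 6.9 kcal/mol; both barriers are in electronic energy in the gas phase. Next, from B3LYP-D3(BJ)/def2-SVP to M06-2X/6-31G(d)//B3LYP-D3(BJ)/def2-SVP the barrier, counted from the separated molecules, rises by 3.9 kcal/mol; both barriers are in electronic energy in the gas phase. Finally, from B3LYP-D3(BJ)/def2-SVP to PBE0-D3(BJ)/def2-SVP//B3LYP-D3(BJ)/def2-SVP the barrier, counted from the separated molecules, moves by 0.5 kcal/mol: the two values count as about the same; both barriers are in electronic energy in the gas phase.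

What remains is where the step leads. The step has a -87.4 kcal/mol reaction energy at ωB97M-V/def2-TZVP//B3LYP-D3(BJ)/def2-SVP in the gas phase, in electronic energy, between the separate, relaxed molecules of the two sides. The blind forecast of -75.0 kcal/mol for the reaction energy in electronic energy between the separate, relaxed molecules of the two sides at ωB97M-V/def2-TZVP//B3LYP-D3(BJ)/def2-SVP in the gas phase was 12.4 kcal/mol too high. The path has a -80.1 kcal/mol reaction energy at ωB97M-V/def2-TZVP//B3LYP-D3(BJ)/def2-SVP in the gas phase, in electronic energy, between the minima at the two ends of the path. The same path carries a -72.0 kcal/mol reaction energy at B3LYP-D3(BJ)/def2-SVP in the gas phase, in electronic energy, between the minima at the two ends of the path.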